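The forecaster could see the two drawn molecules, the product, the list of bonds that change, and the method that was to be used. It could see no energy, no length and no bond order from the calculation. The reaction is `N=[C:1]=[CH:8][OH:7].C[CH:6]=[O:4]>>[H]/N=[C:1](\[CH:6](C)[OH:4])[CH:8]=[O:7]`, and partner A is `N=[C:1]=[CH:8][OH:7]`, which bears C1, H7, O7 and C8, and partner B is `C[CH:6]=[O:4]`, which bears O4 and C6. Read off the drawings, C1-C6 forms, O4-H7 forms and O7-H7 breaks. The reacting atoms C1, C8, O7, H7, O4 and C6 close a ring of six atoms at the transition state.

From these drawings the forecaster reasoned that C1 would push electrons into C6 while H7 moves from O7 to O4 in the same motion. It reasoned that the two events should help each other, because charge building on O4 would pull the proton and O7 would let it go as it turns into a carbonyl oxygen. The forecaster thought that the methyl group on C6 would make the aldehyde a weaker electrophile, and it expected the barrier to go up a little for that. The forecaster mistakenly judged that the nitrogen on C1 would take up the positive character developing on the enol side, which in an attack through C1 builds at C8 and is stabilised by O7. Weighing these points, it guessed a barrier. For the proton the forecaster expected H7 to be still closer to O7 than to O4 at the saddle point. The forecaster thought the product would be the more stable side, and it reasoned that this should push the saddle point toward the reactants. It argued that the carbon-carbon bond would have to be far formed before the proton moves, and it expected a central transition state.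

Now to the optimised saddle point, beginning with the proton. On the side that H7 leaves, the starting structure has an O7-H7 distance of 0.98 Å at the reactant end of the path, and the saddle point has an O7-H7 distance of 1.14 Å at the transition state. The forecast of 1.15 Å for O7-H7 was 0.01 Å too long, which counts as a hit. On the receiving side the calculation finds an O4-H7 distance of 1.28 Å, to be set against an O4-H7 distance of 0.97 Å at the product end of the path. For this contact, the blind forecast of 1.30 Å for O4-H7 at the transition state was 0.02 Å too long, which counts as a hit. The carbon-carbon contact comes out as a C1-C6 distance of 2.12 Å, against a C1-C6 distance of 1.53 Å at the product end of the path.

How far have the bonds come? A word on terms: by bond order is meant the Wiberg bond order in the IAO basis, by charge the IAO charge. In these terms C1-C6 has made 39% of its change in bond order at the transition state, and O4-H7 has made 38% of its change in bond order. For the bond that is given up, O7-H7 has made 38% of its change in bond order. By this measure the carbon-carbon bond is about level with the proton transfer, so the guess that it would be far formed before the proton moves does not hold. On average the three forming and breaking bonds stand at 38% of their change in bond order. As to where the saddle point lies on the path, the blind forecast that the transition state would be central does not hold: the saddle point is early.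

What remains is the height of the climb. For the energies, what follows is electronic energy at B3LYP-D3(BJ)/def2-SVP in the gas phase wherever nothing else is named, with each barrier counted from the separated molecules. Bending the two molecules into their saddle-point shapes costs an electronic distortion energy of partner A of 28.1 kcal/mol at B3LYP-D3(BJ)/def2-SVP in the gas phase and an electronic distortion energy of partner B of 11.7 kcal/mol at B3LYP-D3(BJ)/def2-SVP in the gas phase. Against that cost stands an electronic interaction energy of -33.6 kcal/mol between the two distorted partners at the transition state at B3LYP-D3(BJ)/def2-SVP in the gas phase. The computed result is a barrier in electronic energy above the separated molecules at B3LYP-D3(BJ)/def2-SVP in the gas phase that comes to 6.1 kcal/mol. On that height, the blind forecast of 24.0 kcal/mol for the barrier in electronic energy above the separated molecules at B3LYP-D3(BJ)/def2-SVP in the gas phase was 17.9 kcal/mol too high. On the same geometries the more reliable ωB97M-V/def2-TZVP gives this step a barrier of 14.3 kcal/mol.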